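Student: Can you take me through this reaction along its path?

Tutor: Gladly, and we begin with the groups in the drawing, `C[C:9]#[N+:10][CH-:6]/[CH:3]=[C:1](/C#N)[CH3:5]>>C/[CH:9]=[N:10]/[CH:6]=[CH:3]\[C:1](C#N)=[CH2:5]`. On the left, C9 carries a methyl group and is joined to N10 by a triple bond, and N10 holds the positive charge. The next atom along the chain, C6, holds the negative charge and is joined to C3, and C3 is joined by a double bond to C1. On C1 sit two groups: a cyano group and the methyl group whose carbon is C5. H5 is one of the three hydrogens on C5.

Now the right side. The former H5 stands on C9, and C5 is a methylene end, double-bonded to C1. The methyl group on C9 and the cyano group on C1 appear on both sides of the arrow. The drawing on the right has no formal charges. For H5 itself, H5-C9 forms and H5-C5 breaks. The chain between them is drawn differently too: C5-C1 rises to a double bond, C1-C3 drops to a single bond, C3-C6 rises to a double bond, and N10-C9 is drawn triple on the left and double on the right. Counting along the chain from C5 through C1, C3, C6 and N10 to C9 gives six atoms.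

The step drawn here, read from left to right, is a [1,6] shift of hydrogen from a methyl group, cis to the dipole on the far carbon of the vinyl group, to the nitrile carbon of a C-vinyl nitrile ylide, giving a 2-azatriene.

Before we walk the path, two conventions. The setting, unless another is named: electronic energy, B3LYP-D3(BJ)/def2-SVP, the gas phase, with a barrier measured from the minimum at the reactant end of the path. The bond orders are of Wiberg's kind, in the IAO basis. The path has a single stage.

Start with H5 and its distances to C9 and C5. 26% into the stretch of the path in which the bonds change, the electronic energy at B3LYP-D3(BJ)/def2-SVP in the gas phase stands at 7.3 kcal/mol above the minimum at the reactant end of the path; H5-C9 is 1.85 Å long (bond order 0.10), H5-C5 is 1.12 Å long (0.85).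

How high is the barrier for moving H5 from C5 to C9? The calculation gives an 11.9 kcal/mol barrier at B3LYP-D3(BJ)/def2-SVP in the gas phase, in electronic energy, above the minimum at the reactant end of the path. Beside it stands a 13.3 kcal/mol barrier at ωB97M-V/def2-TZVP//B3LYP-D3(BJ)/def2-SVP in the gas phase, in electronic energy, above the minimum at the reactant end of the path.

Where does the transition state lie on this path? The transition state lies at 57% of the stretch of the path in which the bonds change.

How far have H5-C9 and H5-C5 come by then? Early or late is judged here by the bond orders: on average the two forming and breaking bonds have come 44% of their way at the transition state (early under 40%, late over 60%), which makes it central; the place on the way, in per cent of the stretch, is a second measure.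

Back to H5 and its distances to C9 and C5. 98% into the stretch of the path in which the bonds change, the electronic energy at B3LYP-D3(BJ)/def2-SVP in the gas phase stands at 1.9 kcal/mol below the minimum at the reactant end of the path; H5-C9 is 1.11 Å long (bond order 0.86), H5-C5 is 2.01 Å long (0.05).

The path goes on beyond the point at 98% of that stretch: the energy there is still 16.9 kcal/mol above the minimum at the product end of the path. For the step as a whole the calculation gives a -18.8 kcal/mol reaction energy at B3LYP-D3(BJ)/def2-SVP in the gas phase, in electronic energy, between the minima at the two ends of the path.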